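`CC/[CH:7]=[N+:4](/C)[CH2-:2].COC(=O)C[C:9]#[CH:5]`

Which carbon of the alkyne ends up bonded to C7, the carbon that carries the ethyl group? The two molecules are `CC/[CH:7]=[N+:4](/C)[CH2-:2]` and `COC(=O)C[C:9]#[CH:5]`. The three-atom molecule has C2, N4 and C7 in a row, with a formal minus charge on C2, a formal plus on N4, a methyl group on N4 and the ethyl group on C7. C2 is a bare methylene end. The alkyne has a hydrogen on C5, and on C9 a methylene link to the methyl ester. So C5 is the unsubstituted carbon and C9 the substituted one. Each end of the three-atom molecule has to bond to one alkyne carbon, and a ring of five atoms closes, with N4 in it. Two pairings are possible.

One way is `CC/[CH:7]=[N+:4](/C)[CH2-:2].COC(=O)C[C:9]#[CH:5]>>CC[C@@H:7]1[N:4](C)[CH2:2][C:9](CC(=O)OC)=[CH:5]1`. Here C7-C5 forms and C2-C9 forms, and the product `CC[C@H:7]1[CH:5]=[C:9](CC(=O)OC)[CH2:2][N:4]1C` has the side chain on the ring carbon bonded to C2. The other way is `CC/[CH:7]=[N+:4](/C)[CH2-:2].COC(=O)C[C:9]#[CH:5]>>CC[C@H:7]1[N:4](C)[CH2:2][CH:5]=[C:9]1CC(=O)OC`. Here C7-C9 forms and C2-C5 forms, and the product `CC[C@@H:7]1[C:9](CC(=O)OC)=[CH:5][CH2:2][N:4]1C` has the side chain on the ring carbon bonded to C7, next to the carbon with the ethyl group. In each, C7-N4 drops to a single bond, and the triple bond C5-C9 is drawn as a double bond in the product.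

Three things are open. At each transition state, do the two new bonds stand at the same stage, or has one of them run on? How high is each barrier, and is there a gap worth naming? And how do the charges on the reacting carbons compare between the two transition states?

Take the progress of the bonds. Charges are IAO charges and bond orders are Wiberg bond orders in the IAO basis, at B3LYP-D3(BJ)/def2-SVP. Along the path that makes C7-C5 and C2-C9, C7-C5 and C2-C9 are about equally far along at the transition state of the substituted carbon at unsubstituted carbon path. Along the path that makes C7-C9 and C2-C5, C2-C5 and C7-C9 are about equally far along at the transition state of the substituted carbon at substituted carbon path. For where the saddle points sit between reactants and products, the transition state is early in both paths. Side by side, the two paths are about the same in the mean share of their change in bond order that the two forming bonds have made and the synchronicity, all at the transition state.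

Next, the heights of the two saddle points. What follows is electronic energy at ωB97M-V/def2-TZVP on geometries from B3LYP-D3(BJ)/def2-SVP in the gas phase, with each barrier counted from the separated molecules, wherever nothing else is named. For the two barriers themselves, the barrier in electronic energy above the separated molecules at ωB97M-V/def2-TZVP//B3LYP-D3(BJ)/def2-SVP in the gas phase on the substituted carbon at substituted carbon path, -0.5 kcal/mol, and that on the substituted carbon at unsubstituted carbon path, 0.0 kcal/mol, are about the same. Written as one gap, the barrier in electronic energy above the separated molecules at ωB97M-V/def2-TZVP//B3LYP-D3(BJ)/def2-SVP in the gas phase of the substituted carbon at unsubstituted carbon path and that of the substituted carbon at substituted carbon path lie 0.5 kcal/mol apart, which counts as about the same. On a verdict, the substituted carbon at substituted carbon path and the substituted carbon at unsubstituted carbon path lie too close to name a winner.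

What about the charges at the two transition states? Start with the carbon bearing the ethyl group. The charge on C7 at the transition state of the substituted carbon at unsubstituted carbon path, -0.12 e, is more positive than that at the transition state of the substituted carbon at substituted carbon path, -0.15 e. Then the methylene end. The charge on C2 at the transition state of the substituted carbon at unsubstituted carbon path, -0.34 e, is more negative than that at the transition state of the substituted carbon at substituted carbon path, -0.31 e. Now the alkyne carbons, which swap partners between the two paths. The path that bonds C7 to C5 shows -0.26 e on C5 at the transition state of the substituted carbon at unsubstituted carbon path, with -0.07 e on C9. The path that bonds C7 to C9 shows -0.26 e on C5 at the transition state of the substituted carbon at substituted carbon path, with -0.08 e on C9.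

How do the two products compare? The reaction energy in electronic energy between the separate, relaxed molecules of the two sides at ωB97M-V/def2-TZVP//B3LYP-D3(BJ)/def2-SVP in the gas phase on the substituted carbon at substituted carbon path, -87.4 kcal/mol, and that on the substituted carbon at unsubstituted carbon path, -87.8 kcal/mol, are about the same. Kept for later reading, the barrier in electronic energy above the separated molecules at B3LYP-D3(BJ)/def2-SVP in the gas phase on the substituted carbon at substituted carbon path, -4.1 kcal/mol, and that on the substituted carbon at unsubstituted carbon path, -3.5 kcal/mol, are about the same.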